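What can be said before any energy is known? The structures come first: `NC(=O)[C:6](CCCC/[CH:8]=[CH:7]/[CH:3]=[CH2:2])=[CH2:1]>>NC(=O)[C@:6]12CCCC[C@H:8]1[CH:7]=[CH:3][CH2:2][CH2:1]2`. C6 carries the amide group and is doubly bonded to the methylene end C1. A chain of four methylene groups runs from C6 to C8. C8 starts a run of two double bonds, C8 to C7 and C3 to C2, joined by the single bond C3-C7, and C2 is a second methylene end. All the reacting atoms therefore lie in one molecule. Two bonds must form, C2-C1 and C8-C6. As drawn, C1-C6, C2-C3 and C7-C8 each drop to a single bond, and C3-C7 rises to a double bond. The product as drawn has two fused six-membered rings. The amide group ends up on a ring-fusion carbon, C6.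

As drawn, from left to right, this step is an intramolecular Diels-Alder reaction.

A careful reader now asks what "the barrier" of this step refers to. Which kind of energy is meant? Counted from which point? At which level, and in which medium? How far does the figure move when one of these changes?

Any figure needs its convention fixed, and here the level is ωB97M-V/def2-TZVP//B3LYP-D3(BJ)/def2-SVP in the gas phase and the energies are given in electronic energy, unless something else is named; a barrier is counted from the reactant at its lowest located minimum. Counted that way, the step has a 29.7 kcal/mol barrier in electronic energy above the reactant at its lowest located minimum at ωB97M-V/def2-TZVP//B3LYP-D3(BJ)/def2-SVP in the gas phase.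

Does the zero have to be that one? The path itself starts from a minimum of its own, and a count from there gives a 22.7 kcal/mol barrier in electronic energy above the minimum at the reactant end of the path at ωB97M-V/def2-TZVP//B3LYP-D3(BJ)/def2-SVP in the gas phase. Both figures describe one and the same saddle point.

Now the level. What becomes of the figure when the structures stay put and only the energy method changes? On the geometries optimised at B3LYP-D3(BJ)/def2-SVP, the saddle point's and those of the minima on both sides, the barrier in electronic energy above the reactant at its lowest located minimum in the gas phase comes to 24.2 kcal/mol at B3LYP-D3(BJ)/def2-SVP, 23.9 kcal/mol at PBE0-D3(BJ)/def2-TZVP, 29.9 kcal/mol at ωB97X-D/6-311+G(d,p), 30.9 kcal/mol at ωB97X-D/def2-TZVP and 29.7 kcal/mol at ωB97M-V/def2-TZVP.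

Measured against the level that supplied the geometries, how large is each move? Set against B3LYP-D3(BJ)/def2-SVP, PBE0-D3(BJ)/def2-TZVP//B3LYP-D3(BJ)/def2-SVP moves the barrier, counted from the reactant at its lowest located minimum, by 0.3 kcal/mol, which counts as about the same, both in electronic energy in the gas phase. Next, set against B3LYP-D3(BJ)/def2-SVP, ωB97X-D/6-311+G(d,p)//B3LYP-D3(BJ)/def2-SVP raises the barrier, counted from the reactant at its lowest located minimum, by 5.7 kcal/mol, both in electronic energy in the gas phase. Likewise, set against B3LYP-D3(BJ)/def2-SVP, ωB97X-D/def2-TZVP//B3LYP-D3(BJ)/def2-SVP raises the barrier, counted from the reactant at its lowest located minimum, by 6.7 kcal/mol, both in electronic energy in the gas phase.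

The medium is the last setting to check. Does a continuum around the molecule shift the count? For one model, going from the gas phase to a conductor-like polarizable continuum model of acetonitrile at B3LYP-D3(BJ)/def2-SVP, in electronic energy, moves the barrier, counted from the reactant at its lowest located minimum, by 0.5 kcal/mol, which counts as about the same. For a second model, going from the gas phase to the SMD (solvation model based on density) continuum model of acetonitrile at B3LYP-D3(BJ)/def2-SVP, in electronic energy, moves the barrier, counted from the reactant at its lowest located minimum, by 0.3 kcal/mol, which counts as about the same. Toluene is the other solvent tried, and going from the gas phase to a conductor-like polarizable continuum model of toluene at B3LYP-D3(BJ)/def2-SVP, in electronic energy, moves the barrier, counted from the reactant at its lowest located minimum, by 0.3 kcal/mol, which counts as about the same. With its second model, going from the gas phase to the SMD (solvation model based on density) continuum model of toluene at B3LYP-D3(BJ)/def2-SVP, in electronic energy, moves the barrier, counted from the reactant at its lowest located minimum, by 0.0 kcal/mol, which counts as about the same.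

Where does the step lead once the saddle point is passed? The step shows a reaction energy of -34.2 kcal/mol in electronic energy between the minima at the two ends of the path at B3LYP-D3(BJ)/def2-SVP in the gas phase. The calculation gives a reaction energy of -38.7 kcal/mol in electronic energy between the minima at the two ends of the path at ωB97M-V/def2-TZVP//B3LYP-D3(BJ)/def2-SVP in the gas phase.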